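The ethyl member: `CC[C@H:1]1[CH:7]=[C:4](C(F)(F)F)[O:2]1>>CC/[CH:1]=[CH:7]/[C:4](C(F)(F)F)=[O:2]` The cyclopropyl member: `FC(F)(F)[C:4]1=[CH:7][C@@H:1](C2CC2)[O:2]1>>FC(F)(F)[C:4](/[CH:7]=[CH:1]/C1CC1)=[O:2]`

As drawn, from left to right, either reaction is a four-electron ring opening of a 2H-oxete.

What stays the same in both reactions is the four-membered ring and everything on it except one group. The ring runs from C1 to O2, on to C4 and C7, and back to C1, with a double bond between C4 and C7. C4 carries the trifluoromethyl group, C7 carries a hydrogen, and C1 is the saturated ring carbon, bearing a hydrogen and the group that varies.

The bond changes are the same in the ethyl member and the cyclopropyl member. The ring opens at O2-C1, which breaks, and no new bond links atoms that were apart. As drawn, O2-C4 rises to a double bond, C7-C1 rises to a double bond, and C4-C7 drops to a single bond.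

The one group that is changed sits directly on C1, an atom of the bond that breaks: an ethyl group in the ethyl member, a cyclopropyl group in the cyclopropyl member. The three-membered ring of the cyclopropyl group is still there in the product.

Both products are enones. O2 is now the ketone oxygen on C4, which keeps the trifluoromethyl group, and the trans double bond between C7 and C1 joins the ketone to the varied group.

A gap is called only where it is larger than 1.0 kcal/mol; the two barriers have one kind of zero: the reactant at its lowest located minimum; the level and the medium stay the same throughout: B3LYP-D3(BJ)/def2-SVP, in the gas phase; both kinds of energy rest on the geometries computed at B3LYP-D3(BJ)/def2-SVP, and the harmonic frequencies are computed there too; for the free energies every molecule counts as an ideal gas at 1 atm and 298.15 K.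

For the ethyl member the barrier in electronic energy is 22.4 kcal/mol, for the cyclopropyl member it is 17.5 kcal/mol, a gap of 4.9 kcal/mol with the cyclopropyl member as the lower.

The ethyl member comes to a barrier of 19.3 kcal/mol in free energy, the cyclopropyl member to one of 15.9 kcal/mol: the cyclopropyl member has the lower one, by 3.4 kcal/mol.

The ethyl member's barrier moves by -3.1 kcal/mol from electronic energy to free energy, the cyclopropyl member's by -1.6 kcal/mol; with its sign, as the cyclopropyl member's barrier less the ethyl member's, the gap reads -4.9 kcal/mol and then -3.4 kcal/mol: a move of 1.5 kcal/mol.

Among 368 counted pairs that 264 reactions of the class form, barriers move by 1.9 kcal/mol in the median, gaps by 0.4 kcal/mol, each taken without its sign; in eight of ten pairs the gap moves by 1.0 kcal/mol at most; 296 of the pairs have a gap that is called in electronic energy: in free energy the order is kept in 282 of these, turned round in none and too close to call in 14; this pair is among those counted.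

When a further pair of the class is taken up, take the gap in electronic energy as the estimate of the gap in free energy, usually to within 1.0 kcal/mol; a barrier by itself moves by 1.9 kcal/mol in the median, at least twice as far as a gap (0.4 kcal/mol); what is counted is how the change of the kind of energy carries through a pair, not the error of the harmonic treatment.

This pair's gap moves by 1.5 kcal/mol, beyond the 1.0 kcal/mol that eight of ten keep; the cyclopropyl member has the lower barrier in electronic energy and in free energy alike: the order holds.

How often such an estimate holds was counted on some computed cases of the class; for further cases it may hold less often.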